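What could the forecaster see, and what could it not? It had the drawn structures, the bonds that change, the level and the medium, and it had no number from any calculation. The step as drawn is `[CH2:1]=[CH:5][CH:6]=[CH2:9].CC(=O)[C:2]#[C:4]C(F)(F)F>>CC(=O)[C:2]1=[C:4](C(F)(F)F)[CH2:9][CH:6]=[CH:5][CH2:1]1`. The step drawn here, read from left to right, is a Diels-Alder reaction with an alkyne as the dienophile. Turning an acyl group about its bond to the alkyne carbon can give more than one saddle point, and only one of them is given here, so its barrier is not shown to be the lowest; in a check of twelve reactions of ester and ketone alkynes (b3lyp-d3bj with def2-svp, three starts each, one group turned) two or three were found, the next about as high as the lowest on ten. Partner A is `[CH2:1]=[CH:5][CH:6]=[CH2:9]`, which bears C1, C5, C6 and C9, and partner B is `CC(=O)[C:2]#[C:4]C(F)(F)F`, which bears C2 and C4.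

What can anyone read off these drawings? C1 and C9 are the two ends of the four-carbon chain. C2 carries the ketone group and C4 carries the trifluoromethyl group. The two forming bonds are C1-C2 and C9-C4, and they close a six-membered ring. In that ring C5-C6 rises to a double bond, while C1-C5 and C6-C9 each drop to a single bond. The triple bond between C2 and C4 is drawn as a double bond in the product.

The forecaster reasoned that the ketone carbonyl and the trifluoromethyl group would both pull electron density out of the triple bond. It reasoned that this would lower the empty orbital of the alkyne and suit a plain diene. It also expected a cost, since the alkyne would resist bending its substituents toward the new ring and the diene would have to take up the cis form. The forecaster judged that the barrier would come from the balance of these two effects. The forecaster thought that the conjugating carbonyl would concentrate the empty orbital on the remote carbon C4. It expected C9 to attack C4 more strongly, while the trifluoromethyl group should act only inductively. It expected C9-C4 to be the shorter forming bond at the transition state and C1-C2 to be the longer one. The forecaster reasoned that a step forming two new single bonds would be strongly exothermic. The forecaster concluded that the transition state would be early.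

Now to the calculation, and to the plainest thing one has to know: how many stages does the path have? The path has a single stage.

How high, then, is the one saddle point? Energies are given in electronic energy at ωB97M-V/def2-TZVP//B3LYP-D3(BJ)/def2-SVP in the gas phase and a barrier is counted from the separated molecules, unless something else is named. In the calculation, one set of structures, the saddle point and the minima on both sides as optimised at B3LYP-D3(BJ)/def2-SVP, gives a barrier in electronic energy above the separated molecules in the gas phase of 6.8 kcal/mol at B3LYP-D3(BJ)/def2-SVP, 15.0 kcal/mol at B3LYP/6-31G(d), 10.1 kcal/mol at M06-2X/6-311+G(d,p), 13.9 kcal/mol at ωB97X-D/def2-TZVP and 12.7 kcal/mol at ωB97M-V/def2-TZVP. As to that final barrier, the blind forecast of 17.0 kcal/mol for the barrier in electronic energy above the separated molecules at ωB97M-V/def2-TZVP//B3LYP-D3(BJ)/def2-SVP in the gas phase turned out 4.3 kcal/mol too high. What does the whole step release? The two sides differ by a reaction energy of -70.5 kcal/mol between the separate, relaxed molecules of the two sides, in electronic energy at ωB97M-V/def2-TZVP//B3LYP-D3(BJ)/def2-SVP in the gas phase.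

Next comes the geometry, one forming bond at a time. The optimised structure has a C1-C2 distance of 2.53 Å at the transition state. The forecast of 2.38 Å for C1-C2 turned out 0.15 Å too short, which counts as a hit. The other new bond stands at a C9-C4 distance of 2.19 Å. The forecast of 2.18 Å for C9-C4 turned out 0.01 Å too short, which counts as a hit. What do these two contacts have to reach? The finished ring has a C1-C2 distance of 1.51 Å at the product end of the path and a C9-C4 distance of 1.51 Å.

What does reaching the saddle geometry cost each partner? It takes 12.6 kcal/mol of electronic energy to distort partner A into its transition-state shape at B3LYP-D3(BJ)/def2-SVP in the gas phase. It also takes 10.8 kcal/mol of electronic energy to distort partner B into its transition-state shape at B3LYP-D3(BJ)/def2-SVP in the gas phase. The calculation also finds an electronic interaction energy of -16.5 kcal/mol between the two distorted partners at the transition state at B3LYP-D3(BJ)/def2-SVP in the gas phase. Charges are IAO charges and bond orders are Wiberg bond orders in the IAO basis, at B3LYP-D3(BJ)/def2-SVP. How much charge crosses between the two? Partner A has given up 0.17 e of charge at the transition state, and partner B has taken up 0.17 e of charge at the transition state.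

How far have the bonds come? The computed structure carries a C1-C2 bond order of 0.18 at the transition state and a C9-C4 bond order of 0.32. C1-C2 has made 18% of its change in bond order, and C9-C4 has made 31% of its change in bond order. The bonds of the old chain stand at a C5-C6 bond order of 1.29, a C1-C5 bond order of 1.66 and a C6-C9 bond order of 1.55. The old triple bond has a C2-C4 bond order of 2.42. The two forming bonds have made 25% of their change in bond order on average, with a synchronicity of 0.73 at the transition state. On the position of the saddle point along the path, the blind forecast that the transition state would be early holds: the transition state is early.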